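Student: How close can somebody get to this transition state from the drawn structures alone?

Let us begin with what the forecaster had in hand. It saw the reactant `[H]/N=[C:5](N)/[N:9]=[C:2](/C)[O:8]N` and the two products, `C[C:2]#[N:9]` and `[H]/N=[C:5](\N)[O:8]N`. It was told which bonds change, and it saw nothing of the calculation. Read the drawings yourself. In the reactant O8 is bonded to C2, which carries the methyl group, and N9 joins C2 to C5, the carbon with the amino and the imino group. In the products O8 sits on C5. Between the two drawings C5-O8 forms, while C5-N9 breaks and C2-O8 breaks. The reacting atoms C2, N9, C5 and O8 form a ring of four atoms at the transition state.

On the barrier, the forecaster reasoned that a four-centre arrangement would have poor orbital overlap and should therefore cost a great deal. It thought that some features would ease this. The lone pairs on O8 could attack C5, in the forecaster's view. The forecaster argued that the amino and imino groups on C5 could stabilise a developing tetrahedral or cation-like character there. It reasoned that N9 could turn smoothly toward the nitrile.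

On the look of the transition state, the forecaster reasoned that the bonds lost and the bonds won should roughly balance. From such a balance it expected a central transition state.

On the two lengths, the forecaster pictured the attacking oxygen building its bond to C5 to a good degree. It expected C5 to become close to tetrahedral while the bond from C5 to N9 would be only moderately stretched. Both lengths should then lie in an intermediate range, the forecaster concluded.

The RGD1 data set reports no path followed from this saddle point at a DFT level; it assigned the saddle point to this reaction with a trained classifier. The saddle point and the energies are the set's: electronic energies at B3LYP-D3/TZVP in the gas phase, each side as the set optimised it, each molecule on its own. Ours, at B3LYP-D3(BJ)/def2-SVP on the set's geometries, are the bond orders (Wiberg, IAO basis) and the IAO charges.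

Take the geometry of the four-membered ring next. The optimised saddle point has C5-O8 at 1.78 Å at the transition state. For this new bond, the forecast of 1.75 Å for C5-O8 was 0.03 Å too short, which counts as a hit. The breaking bond on the same carbon appears as C5-N9 at 1.95 Å. The forecast of 1.60 Å for C5-N9 was 0.35 Å too short. The other breaking bond stands beside them, C2-O8 at 1.73 Å.

The bond orders tell how much of each change is done in this one picture. Among the three, C5-O8 has made 47% of its change in bond order, and C5-N9 has made 65% of its change in bond order. For the bond from the methyl-bearing carbon to oxygen, C2-O8 has made 52% of its change in bond order. Comparing the two bonds at C5, at the transition state, C5-N9 is further along than C5-O8. The nitrile bond in the making shows up as C2-N9 with a bond order of 2.28 at the transition state. Over all three, on average the three forming and breaking bonds stand at 55% of their change in bond order. On the position of the saddle point, the blind forecast that the transition state would be central holds: the saddle point is central.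

Now the energies. The data set's numbers give an 11.3 kcal/mol reaction energy. For the way back there is a reverse barrier of 53.7 kcal/mol above the separate products. In the forward direction the calculation finds a barrier of 65.0 kcal/mol above the reactant. Here the blind forecast of 50.0 kcal/mol for the barrier was 15.0 kcal/mol too low.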